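The diene `[CH2:6]=[C:3](C)/[CH:4]=[CH:8]/SC` carries a methylthio group on its terminal carbon C8 and a methyl group on the inner carbon C3, while C6 is an unsubstituted methylene end. In the alkyne `[CH:2]#[C:5]C#N` the cyano group sits on C5 and C2 bears only a hydrogen. Two bonds form, C6-C2 and C8-C5, and the reacting atoms make up a ring of six atoms at the transition state. Within the diene, C6-C3 drops to a single bond, C4-C8 drops to a single bond, and C3-C4 rises to a double bond, while in the alkyne C2-C5 drops from a triple to a double bond. The product is `CS[C@@H]1C=C(C)CC=C1C#N`.

From the structures alone, the forecaster reasoned that the methylthio group feeds electron density toward C8 and that the cyano group depletes C5 (probably mistaking the carbons, since conjugation mainly enriches C4 and C6 and depletes C2). It reasoned that this pairing, helped slightly by the methyl group, should place the barrier below that of an unactivated diene and alkyne. For the reaction energy, the forecaster argued that two pi bonds are traded for two sigma bonds and that the nitrile stays conjugated with the new ring double bond. An alkyne was expected to release more energy than an alkene would.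

A convention comes before any energy: what follows is electronic energy at ωB97M-V/def2-TZVP on geometries from B3LYP-D3(BJ)/def2-SVP in the gas phase wherever nothing else is named, with each barrier counted from the separated molecules. For the saddle point the calculation finds a 16.7 kcal/mol barrier in electronic energy above the separated molecules at ωB97M-V/def2-TZVP//B3LYP-D3(BJ)/def2-SVP in the gas phase. The blind forecast of 21.0 kcal/mol for the barrier in electronic energy above the separated molecules at ωB97M-V/def2-TZVP//B3LYP-D3(BJ)/def2-SVP in the gas phase lies 4.3 kcal/mol over the calculated value. On the energy of the whole step, the blind forecast of -50.0 kcal/mol for the reaction energy in electronic energy between the separate, relaxed molecules of the two sides at ωB97M-V/def2-TZVP//B3LYP-D3(BJ)/def2-SVP in the gas phase lies 18.5 kcal/mol over the calculated value.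

The same saddle point can be quoted in other kinds of energy. As the first correction, going from electronic energy to electronic energy with zero-point energy at B3LYP-D3(BJ)/def2-SVP in the gas phase moves the barrier, counted from the separated molecules, by 1.0 kcal/mol, which counts as about the same. Next, going from electronic energy to enthalpy at B3LYP-D3(BJ)/def2-SVP in the gas phase moves the barrier, counted from the separated molecules, by 0.3 kcal/mol, which counts as about the same. The free energy is a different matter: going from electronic energy to free energy (harmonic, 1 atm) at B3LYP-D3(BJ)/def2-SVP in the gas phase raises the barrier, counted from the separated molecules, by 12.6 kcal/mol. The computed result is a 29.3 kcal/mol barrier in free energy (harmonic, 1 atm) above the separated molecules at ωB97M-V/def2-TZVP//B3LYP-D3(BJ)/def2-SVP in the gas phase. With the low modes treated differently, the optimised structures yield a 29.5 kcal/mol barrier in free energy (low modes after Grimme, 1 atm) above the separated molecules at ωB97M-V/def2-TZVP//B3LYP-D3(BJ)/def2-SVP in the gas phase. The standard state of a free energy for dissolved species is a fixed reference concentration of each species, in place of the fixed reference pressure used for a gas. Referred to that concentration, the saddle point stands at a 27.4 kcal/mol barrier in free energy (harmonic, 1 M) above the separated molecules at ωB97M-V/def2-TZVP//B3LYP-D3(BJ)/def2-SVP in the gas phase.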